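What can be read off the drawing before any number is asked for? The reactant `CC(C[C:7](=[O:5])[CH2:10][OH:4])[CH:6]=[O:2]` is an open chain. C7 is a ketone carbon: it carries the double-bonded O5, a methylene of the chain, and the hydroxymethyl carbon C10, whose oxygen O4 bears H4. Beyond the methylene sits a carbon with a methyl group, and on that carbon hangs the aldehyde C6 with its oxygen O2. The products are `CC1C[C:7]2([OH:5])[O:2][CH:6]12` and `[O:4]=[CH2:10]`. In the bicyclic product an epoxide ring of C7, O2 and C6 shares the C7-C6 edge with a four-membered carbon ring, and O5 has become a hydroxyl group on C7. So much is bookkeeping: O5-H4, C7-C6 and C7-O2 are the new bonds, while O4-H4 and C10-C7 are lost, and C10 leaves with O4 as formaldehyde.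

What would one make of this from the structures alone? The forecaster pictured a fragmentation that comes with a ring closure behind it. It reasoned that the hydrogen shift and the carbon-carbon cleavage are coupled in a cyclic manner, so the light hydrogen should move from O4 toward O5 before the heavy C10-C7 bond gives way. The forecaster thought that the departure of formaldehyde would leave C7 as a carbene-like centre, which would then close onto the aldehyde in a second phase with no barrier of its own. The path was therefore expected to run in two stages over one saddle. The forecaster assigned the saddle to the fragmentation phase, so it expected the transition state to be central on the whole coordinate. The forecaster argued that two strong bonds are given up for scant return, so the barrier should be very high.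

Two conventions have to be fixed before a number means anything. On the energies, barriers are counted from the minimum at the reactant end of the path; unless something else is named they are given in electronic energy, in the gas phase, at B3LYP-D3(BJ)/def2-SVP. On the bonds, bond orders are Wiberg bond orders in the IAO basis.

Where do the five bonds stand at a point near the start of the stretch? There is H4 between its two oxygens to look at, and the contact of O2 with C7: at 24% of the stretch of the path in which the bonds change the electronic energy at B3LYP-D3(BJ)/def2-SVP in the gas phase is 43.2 kcal/mol above the minimum at the reactant end of the path, with O5-H4 at 1.57 Å (bond order 0.15), C7-C6 at 2.29 Å (0.02), C7-O2 at 1.84 Å (0.25), O4-H4 at 1.00 Å (0.72), C10-C7 at 1.60 Å (0.92).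

The next thing to know is where the summit lies. The transition state comes at 71% of the stretch of the path in which the bonds change. What do the ring bonds and the bond to C10 look like there? In the optimised path, at 71% of the stretch of the path in which the bonds change the electronic energy at B3LYP-D3(BJ)/def2-SVP in the gas phase is 96.1 kcal/mol above the minimum at the reactant end of the path, with O5-H4 at 1.02 Å (bond order 0.69), C7-C6 at 1.89 Å (0.46), C7-O2 at 1.54 Å (0.71), O4-H4 at 1.60 Å (0.15), C10-C7 at 1.99 Å (0.42).

How is the hydrogen handed over? Along the path O5-H4 and O4-H4 change together. Regarding the sequence of hydrogen shift and cleavage, the blind forecast that O4-H4 would change before C10-C7 along the path holds: along the path C10-C7 lags behind O4-H4. And the two bonds of the epoxide? Along the path C7-C6 lags behind C7-O2.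

Does the path divide into phases? The blind forecast that the path would run in two stages does not hold: the path has a single stage. As to the place of the saddle, the forecast that the transition state would be central does not hold: judged by how far the bond changes have come, the transition state is late.

How high is the summit, then? The calculation finds a barrier of 96.1 kcal/mol in electronic energy above the minimum at the reactant end of the path at B3LYP-D3(BJ)/def2-SVP in the gas phase. A single-point energy on the same geometries yields a barrier of 99.2 kcal/mol in electronic energy above the minimum at the reactant end of the path at ωB97M-V/def2-TZVP//B3LYP-D3(BJ)/def2-SVP in the gas phase. For the height itself: the blind forecast of 55.0 kcal/mol for the barrier in electronic energy above the minimum at the reactant end of the path at B3LYP-D3(BJ)/def2-SVP in the gas phase came out 41.1 kcal/mol too low.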